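`C=[C:3]([O:6]/[C:4](C)=[N:1]\[H])[CH:8]=O`

Let us write down the bonds before anything else. C8-H1 forms. N1-H1 breaks, C4-O6 breaks, and C3-C8 breaks. That is the whole ledger of made and broken bonds: one new bond, three that are lost.

Now the molecule, `C=[C:3]([O:6]/[C:4](C)=[N:1]\[H])[CH:8]=O`. O6 bridges C3 and C4. C4 carries a methyl group and the imine nitrogen N1, and N1 holds H1. C3 carries a terminal methylene, and it also carries the formyl carbon C8. If we walk round from H1 through N1, C4, O6, C3 and C8, we are back beside H1, and at the saddle point these reacting atoms form a ring of six atoms. As H1 passes to C8, the molecule comes apart into three fragments: `C[C:4]#[N:1]`, `C=[C:3]=[O:6]` and `C=O`. In the drawn products C4-N1 rises to a triple bond and C3-O6 rises to a double bond.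

What do we want to know? How high is the saddle point for a step that cuts one molecule into three? And how does that height read when other levels of theory are applied to the same optimised structures of the saddle point and its two minima?

Before any energy goes on the board we fix our convention: barriers are counted from the minimum at the reactant end of the path; unless something else is named they are given in electronic energy, in the gas phase, at B3LYP-D3(BJ)/def2-SVP.

For the height of the step, keeping the structures of the saddle point and of the minima on both sides as B3LYP-D3(BJ)/def2-SVP gave them, the barrier in electronic energy above the minimum at the reactant end of the path in the gas phase is 71.9 kcal/mol at B3LYP-D3(BJ)/def2-SVP, 72.2 kcal/mol at B3LYP/def2-SVP and 76.0 kcal/mol at ωB97M-V/def2-TZVP.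

The reaction energies get their own corner of the board. On the geometry's own level we have a reaction energy in electronic energy between the minima at the two ends of the path at B3LYP-D3(BJ)/def2-SVP in the gas phase that comes to 21.9 kcal/mol. Next to it we write a reaction energy in electronic energy between the minima at the two ends of the path at B3LYP/def2-SVP//B3LYP-D3(BJ)/def2-SVP in the gas phase that comes to 20.9 kcal/mol. The third entry is a reaction energy in electronic energy between the minima at the two ends of the path at ωB97M-V/def2-TZVP//B3LYP-D3(BJ)/def2-SVP in the gas phase that comes to 18.4 kcal/mol.

Now the shifts of the barrier against the level of the geometry, in the same order of levels. For the first of the two single-point levels, going from B3LYP-D3(BJ)/def2-SVP to B3LYP/def2-SVP//B3LYP-D3(BJ)/def2-SVP, in electronic energy in the gas phase, moves the barrier, counted from the minimum at the reactant end of the path, by 0.3 kcal/mol, which counts as about the same. For the other one, going from B3LYP-D3(BJ)/def2-SVP to ωB97M-V/def2-TZVP//B3LYP-D3(BJ)/def2-SVP, in electronic energy in the gas phase, raises the barrier, counted from the minimum at the reactant end of the path, by 4.1 kcal/mol.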